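How far along its path does the saddle point of this step lie, and does the step go with its class?

Let us take that slowly, and start with the groups that sit on the reacting atoms, as drawn in `CC(=O)[N-:7][N+:9](C)=[CH2:8].C[C:2]#[C:5]C=O>>CC(=O)[N:7]1[N:9](C)[CH2:8][C:2](C)=[C:5]1C=O`. The azomethine imine `[CH2:8]=[N+:9](C)[N-:7]C(C)=O` has a chain of three labelled atoms: N7, N9 and C8. N7 carries the formal negative charge and an acetyl group, so a carbonyl carbon stands right next to it. N9, in the middle of the chain, carries the formal positive charge and a methyl group. C8 is a methylene end with two hydrogens, joined to N9 by a double bond. The alkyne `C[C:2]#[C:5]C=O` has two labelled atoms, C2 and C5, joined by the triple bond. C2 bears a methyl group. C5 bears a formyl group, so the carbonyl carbon of an aldehyde stands next to it. Each end of the triple bond thus carries one substituent, and the two substituents differ.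

The step drawn here, read from left to right, is a 1,3-dipolar cycloaddition of an azomethine imine to an alkyne.

Now pair up the ends by reading the product `CC(=O)[N:7]1[C:5](C=O)=[C:2](C)[CH2:8][N:9]1C`. Two bonds form: C8-C2 and N7-C5. The bond C8-N9 drops to a single bond. The bond C2-C5 goes from a triple bond to a double bond. The nitrogen-nitrogen bond is a single bond on both sides of the arrow. The product has a ring of five atoms, which runs N7, N9, C8, C2, C5 and back to N7. Every group stays where it was drawn: the acetyl group on N7, the methyl group on N9, the methyl group on C2 and the formyl group on C5. C8 is now a ring methylene between N9 and C2. The formal charges on N7 and N9 are gone, and the product is drawn neutral. The drawn orientation therefore joins the methylene end to the carbon with the methyl group, and the nitrogen with the acetyl group to the carbon with the formyl group.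

How far a bond has come means the share that it has made of its change in Wiberg bond order between the path's two ends; energies are electronic, at B3LYP-D3(BJ)/def2-SVP, in the gas phase, counted from the complex of the two partners. The step has a barrier of 9.6 kcal/mol and a reaction energy of -55.2 kcal/mol. The saddle point in numbers: C8-C2 2.07 Å (bond order 0.39) and N7-C5 2.55 Å (bond order 0.16). There the two forming bonds have come 26% of their way on the mean; in its class, 57 steps computed alike, the median is 24% and eight of ten lie between 23% and 26%: this step lies at the upper edge of that span. These steps split at their median reaction energy, -58.7 kcal/mol: the more downhill half has its saddle points at a median of 24%, the other half at 25%: in this class the two halves do not part clearly; this step is of the less downhill half. Three classes computed alike, in the order of their median reaction energies, each with that median and with the median of how far the bonds have come at its saddle points: this step's own class, 57 steps: -58.7 kcal/mol, 24%; 37 steps of the kind a transfer of two hydrogens from formic acid to an imine, drawn as one step: -17.3 kcal/mol, 50%; 42 steps of the kind a Chugaev elimination: +2.6 kcal/mol, 45%.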